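A: In `C[C:1](=O)[O:7]/[C:8](C)=[CH:2]\[C:4](C)=[N:6]\C(F)(F)F>>C[C:1](=O)[N:6](C(F)(F)F)/[C:4](C)=[CH:2]\[C:8](C)=[O:7]` one bond has to be made and one broken: N6-C1 forms and O7-C1 breaks.

B: So C1 is the atom that changes partners. What does it carry?

A: C1 is the carbonyl carbon of an acetyl group, with its methyl group and its doubly bonded oxygen. That oxygen is unlabelled, and it stays on C1 on both sides of the arrow. In the reactant the remaining single bond from C1 runs to O7, and in the product it runs to N6.

B: How are O7 and N6 linked?

A: Through three carbons in an open chain: O7 is bonded to C8, C8 to C2, C2 to C4, and C4 to N6. C8 and C4 each bear a methyl group, C2 bears a single hydrogen, and N6 bears the trifluoromethyl group.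

B: Can the two changes at C1 stand alone?

A: No. In the reactant O7 has two single bonds, and the chain holds one carbon-carbon double bond and one carbon-nitrogen double bond. In the product N6 has three single bonds, to C1, C4 and the trifluoromethyl carbon, and O7 is a carbonyl oxygen on C8. So the double bonds of the chain have to shift along with the acetyl group, and four bonds change their order.

B: Does any other atom change partners?

A: No. The methyl groups stay on C4 and C8, the hydrogen stays on C2, and neither structure as drawn holds a ring or a formal charge.

B: Then we need a height for the saddle point between these two structures.

A: No structure was relaxed in a solvent: each number there rests on single points at the gas-phase geometries and is set against the gas phase; energies are electronic, at B3LYP-D3(BJ)/def2-SVP, the barrier counted from the minimum at the reactant end of the path; 0.5 kcal/mol or less counts as about the same.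

B: What does the transfer of C1 from O7 to N6 cost?

A: In the calculation the transfer comes with a barrier of 12.5 kcal/mol in the gas phase.

B: The conductor-like model raises the barrier by 0.5 kcal/mol in acetonitrile and raises it by 0.3 kcal/mol in toluene: both count as about the same as in the gas phase.

A: SMD raises the barrier by 0.1 kcal/mol in acetonitrile and lowers it by 0.3 kcal/mol in toluene: both count as about the same as in the gas phase.

B: Between the conductor-like model and SMD the barrier differs most for toluene: by 0.6 kcal/mol, SMD's being the lower.

A: The charges are IAO charges.

B: The labelled atoms are C1 of the acetyl group, O7, C8, C2, C4 and N6: N6-C1 forms, O7-C1 breaks, C4-C2 and C8-O7 rise to double bonds, and N6-C4 and C2-C8 drop to single bonds.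

A: Signs aside, the labelled atoms bear 0.11 e more charge at the transition state than at the reactant end of the path.

B: In every 100 steps computed alike whose labelled atoms bear over 0.10 e more charge, signs aside, at the transition state, acetonitrile in the conductor-like model lowers the barrier in 64, raises it in 16 and leaves it about the same in 20: this step belongs to the 20 with about the same barrier; in SMD acetonitrile leaves this step's barrier about the same.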